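The diene `[CH2:1]=[CH:4][C:7](=[CH2:2])Cl` carries a chlorine on C7, the inner carbon joined to the methylene end C2; its other methylene end, C1, hangs on the unsubstituted C4. In `[CH2:3]=[C:6]1CCOC1=O` the reacting double bond C3-C6 stands outside a five-membered lactone ring: C6 is a ring atom bonded directly to the carbonyl carbon, and C3 is a free methylene group. The new bonds are C1-C3 and C2-C6. They make C6 a carbon with four carbon neighbours, shared by the lactone and the new carbocycle in `O=C1OCC[C@]12CCC=C(Cl)C2`. The reacting atoms form a ring of six atoms at the saddle point, in the exo shape.

From the structures alone, the forecaster reasoned that the carbonyl next to the alkene should bring the barrier under that of the parent unsubstituted reaction. It reasoned that the chlorine should help the diene only weakly. The forecaster judged the pairing of C2 with C6 to be the poorer electronic match of the two orientations, and it expected a penalty from this. The exo shape and the making of the quaternary carbon were expected to add further cost. For the reaction energy, the forecaster argued that trading two pi bonds for two sigma bonds should release a great deal of energy. It thought that the lost conjugation between alkene and carbonyl and the new spiro centre would take some of that release back.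

One convention comes before any value: unless something else is named, an energy here is an electronic energy at ωB97M-V/def2-TZVP on geometries from B3LYP-D3(BJ)/def2-SVP in the gas phase, and a barrier is counted from the separated molecules. For this saddle point the calculation finds a 16.6 kcal/mol barrier in electronic energy above the separated molecules at ωB97M-V/def2-TZVP//B3LYP-D3(BJ)/def2-SVP in the gas phase. The blind forecast of 19.5 kcal/mol for the barrier in electronic energy above the separated molecules at ωB97M-V/def2-TZVP//B3LYP-D3(BJ)/def2-SVP in the gas phase lies 2.9 kcal/mol over the calculated value. As to the energy of the whole step, the blind forecast of -37.0 kcal/mol for the reaction energy in electronic energy between the separate, relaxed molecules of the two sides at ωB97M-V/def2-TZVP//B3LYP-D3(BJ)/def2-SVP in the gas phase lies 11.0 kcal/mol over the calculated value.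

The same saddle point can be quoted in other kinds of energy. With the vibrational ground level counted in, going from electronic energy to electronic energy with zero-point energy at B3LYP-D3(BJ)/def2-SVP in the gas phase raises the barrier, counted from the separated molecules, by 1.8 kcal/mol. On the thermal side, going from electronic energy to enthalpy at B3LYP-D3(BJ)/def2-SVP in the gas phase moves the barrier, counted from the separated molecules, by 1.0 kcal/mol, which counts as about the same. The free energy of activation is the difference in free energy between the saddle point and its starting point, the quantity that enters a rate expression. In this kind the result is a 32.0 kcal/mol barrier in free energy (harmonic, 1 atm) above the separated molecules at ωB97M-V/def2-TZVP//B3LYP-D3(BJ)/def2-SVP in the gas phase. Treating the low modes after Grimme yields a 32.4 kcal/mol barrier in free energy (low modes after Grimme, 1 atm) above the separated molecules at ωB97M-V/def2-TZVP//B3LYP-D3(BJ)/def2-SVP in the gas phase. Changing the standard state of that last value leaves a 30.5 kcal/mol barrier in free energy (low modes after Grimme, 1 M) above the separated molecules at ωB97M-V/def2-TZVP//B3LYP-D3(BJ)/def2-SVP in the gas phase.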